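Which bonds change when these two ketenes combine, and what does each molecule become?

Start with the groups at the reacting atoms. In `O=[C:6]=[CH:1]Cl`, C1 carries a chlorine atom and a hydrogen, and C6 is the carbonyl carbon, doubly bonded to C1 and to its oxygen. In `CC(C)=[C:4]=[O:5]`, C4 is doubly bonded to O5 and to a carbon bearing two methyl groups. The whole step as drawn is `O=[C:6]=[CH:1]Cl.CC(C)=[C:4]=[O:5]>>CC(C)=[C:4]1[C@@H:1](Cl)[C:6](=O)[O:5]1`. The step drawn here, read from left to right, is a [2+2] cycloaddition of two ketenes to a 4-alkylidene beta-lactone (the diketene type).

The product side holds one molecule, `CC(C)=[C:4]1[C@@H:1](Cl)[C:6](=O)[O:5]1`, with a four-membered ring. Two bonds are new: C1-C4 forms between the chlorine-bearing carbon and the carbon that carried the two-methyl neighbour, and C6-O5 forms between the carbonyl carbon and the oxygen of the other ketene. No bond is lost outright: C1-C6 drops to a single bond, and C4-O5 drops to a single bond. C1 now has four different neighbours: hydrogen, chlorine, C4 and C6.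

Electronic energies in the gas phase are used throughout; one set of geometries, optimised at B3LYP-D3(BJ)/def2-SVP, serves both levels; a reaction energy is the difference between the separate, relaxed molecules of the two sides. From M06-2X/def2-TZVP to ωB97M-V/def2-TZVP this step's reaction energy goes from -36.0 kcal/mol to -37.7 kcal/mol, a shift of -1.7 kcal/mol. Within the class, over 134 counted steps, the median shift is -1.9 kcal/mol, with eight of ten between -2.5 kcal/mol and -1.3 kcal/mol; this step is among those counted and lies inside that span. With a further step of this class in hand, the class's rule gives that step's reaction energy at ωB97M-V/def2-TZVP as the one at M06-2X/def2-TZVP less 1.9 kcal/mol, usually to within 0.6 kcal/mol (how far that span reaches from its median); the margin tells how well the one level can stand in for the other in this class, not how accurate either is. On this step: -36.0 kcal/mol less 1.9 kcal/mol gives -37.9 kcal/mol, where ωB97M-V/def2-TZVP gives -37.7 kcal/mol; the difference, 0.2 kcal/mol, is inside the margin.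

How often such an estimate holds was counted on some computed cases of the class; for further cases it may hold less often.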